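The diene `CS(=O)(=O)/[CH:1]=[CH:2]/[CH:9]=[CH2:7]` carries a methylsulfonyl group on C1, one terminus of its four-carbon chain, and ends at C7 in an unsubstituted methylene. C2 and C9, the inner carbons, bear hydrogen alone. In the partner `c1cc(C[CH:8]=[O:4])co1`, C8 is an aldehyde carbon, doubly bonded to O4, and a methylene link next to C8 leads to a furan ring. The step is drawn as `CS(=O)(=O)/[CH:1]=[CH:2]/[CH:9]=[CH2:7].c1cc(C[CH:8]=[O:4])co1>>CS(=O)(=O)[C@@H:1]1[CH:2]=[CH:9][CH2:7][C@@H:8](Cc2ccoc2)[O:4]1`. As drawn, from left to right, this step is a hetero-Diels-Alder reaction of a diene with a heterodienophile.

Two bonds form, C7-C8 and C1-O4. C9-C2 rises to a double bond. C7-C9, C2-C1 and C8-O4 each drops to a single bond. The product holds a six-membered ring of C1, C2, C9, C7, C8 and O4, with the methylsulfonyl group on C1 and the furan-bearing methylene on C8.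

How high does the saddle point of this step lie above the separated molecules? How far does that height move when one kind of energy replaces another, when the method changes on the same structures, and when a medium surrounds the molecules?

For the discussion here, what follows is electronic energy at ωB97M-V/def2-TZVP on geometries from B3LYP-D3(BJ)/def2-SVP in the gas phase, with each barrier counted from the separated molecules, wherever nothing else is named. On that footing the calculation places the saddle point at a barrier of 25.6 kcal/mol above the separated molecules, in electronic energy at ωB97M-V/def2-TZVP//B3LYP-D3(BJ)/def2-SVP in the gas phase.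

The kinds of energy come next, beginning with the vibrational zero point. That correction brings a barrier of 28.0 kcal/mol above the separated molecules, in electronic energy with zero-point energy at ωB97M-V/def2-TZVP//B3LYP-D3(BJ)/def2-SVP in the gas phase. Enthalpy stands at a barrier of 26.9 kcal/mol above the separated molecules, in enthalpy at ωB97M-V/def2-TZVP//B3LYP-D3(BJ)/def2-SVP in the gas phase. The free energy appears as a barrier of 42.1 kcal/mol above the separated molecules, in free energy (harmonic, 1 atm) at ωB97M-V/def2-TZVP//B3LYP-D3(BJ)/def2-SVP in the gas phase. Treating the low modes separately yields a barrier of 43.0 kcal/mol above the separated molecules, in free energy (low modes after Grimme, 1 atm) at ωB97M-V/def2-TZVP//B3LYP-D3(BJ)/def2-SVP in the gas phase.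

The standard state of a free energy for dissolved species is the reference concentration at which each species is counted. The harmonic treatment on that reference yields a barrier of 40.2 kcal/mol above the separated molecules, in free energy (harmonic, 1 M) at ωB97M-V/def2-TZVP//B3LYP-D3(BJ)/def2-SVP in the gas phase. The low-mode treatment on the same reference yields a barrier of 41.1 kcal/mol above the separated molecules, in free energy (low modes after Grimme, 1 M) at ωB97M-V/def2-TZVP//B3LYP-D3(BJ)/def2-SVP in the gas phase.

The method is the next thing to vary, with the structures held fixed. Level after level on the same structures (the saddle point and the minima on both sides, from B3LYP-D3(BJ)/def2-SVP), the barrier in electronic energy above the separated molecules in the gas phase reads 18.6 kcal/mol at B3LYP-D3(BJ)/def2-SVP, 17.1 kcal/mol at PBE0-D3(BJ)/def2-SVP, 21.0 kcal/mol at PBE0-D3(BJ)/def2-TZVP, 22.5 kcal/mol at ωB97X-D/def2-SVP and 25.6 kcal/mol at ωB97M-V/def2-TZVP. Measured against the method of the geometry itself, going from B3LYP-D3(BJ)/def2-SVP to PBE0-D3(BJ)/def2-SVP//B3LYP-D3(BJ)/def2-SVP, in electronic energy in the gas phase, lowers the barrier, counted from the separated molecules, by 1.5 kcal/mol. In the same comparison, going from B3LYP-D3(BJ)/def2-SVP to PBE0-D3(BJ)/def2-TZVP//B3LYP-D3(BJ)/def2-SVP, in electronic energy in the gas phase, raises the barrier, counted from the separated molecules, by 2.4 kcal/mol. Likewise, going from B3LYP-D3(BJ)/def2-SVP to ωB97X-D/def2-SVP//B3LYP-D3(BJ)/def2-SVP, in electronic energy in the gas phase, raises the barrier, counted from the separated molecules, by 3.9 kcal/mol.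

The medium comes last. In the first pair of continuum results, the barrier, counted from the separated molecules, rises by 3.0 kcal/mol on the way from the gas phase into a conductor-like polarizable continuum model of acetonitrile, at B3LYP-D3(BJ)/def2-SVP, in electronic energy, while the barrier, counted from the separated molecules, rises by 2.2 kcal/mol on the way from the gas phase into the SMD (solvation model based on density) continuum model of acetonitrile, at B3LYP-D3(BJ)/def2-SVP, in electronic energy. In the second pair, the barrier, counted from the separated molecules, rises by 1.6 kcal/mol on the way from the gas phase into a conductor-like polarizable continuum model of toluene, at B3LYP-D3(BJ)/def2-SVP, in electronic energy, while the barrier, counted from the separated molecules, rises by 1.5 kcal/mol on the way from the gas phase into the SMD (solvation model based on density) continuum model of toluene, at B3LYP-D3(BJ)/def2-SVP, in electronic energy.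

The step carries a reaction energy of -26.6 kcal/mol between the minima at the two ends of the path, in electronic energy at B3LYP-D3(BJ)/def2-SVP in the gas phase. It also carries a reaction energy of -26.0 kcal/mol between the minima at the two ends of the path, in electronic energy at ωB97M-V/def2-TZVP//B3LYP-D3(BJ)/def2-SVP in the gas phase. The transition state computed for this step is the exo one; the endo one lies lower in energy.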